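`COC[C:7]1=[C:3](OC)[CH2:1][S:9](=O)(=O)[CH2:8]1`

On the drawn ring, the methoxy group sits on C3 and the methoxymethyl group on C7, and these two carbons are joined by the ring double bond. The sulfonyl sulfur S9 carries two oxygens and is bonded to the methylene carbons C1 and C8. C1 is the neighbour of C3 and C8 is the neighbour of C7, so both substituents stand next to the carbons that lose sulfur. The step as drawn is `COC[C:7]1=[C:3](OC)[CH2:1][S:9](=O)(=O)[CH2:8]1>>COC[C:7]([C:3](OC)=[CH2:1])=[CH2:8].O=[S:9]=O`. As drawn, from left to right, this step is a cheletropic loss of sulfur dioxide from a 3-sulfolene to a diene. Both C1-S9 and C8-S9 break, C1-C3 and C7-C8 each rise to a double bond, and C3-C7 drops to a single bond.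

The forecaster reasoned that the barrier would depend mainly on the cost of stretching two carbon-sulfur bonds at once. It expected the growing conjugation of the diene and the strengthening sulfur-oxygen bonds to pay back part of that cost. The forecaster thought the methoxy group on C3 would pull the barrier down by a small amount. The forecaster expected the products to lie above the reactant in electronic energy because two carbon-sulfur bonds would be traded for one extra carbon-carbon pi bond and the stronger bonds of free sulfur dioxide. It argued that a twisted diene would cost a little conjugation and that the net substituent effect on the reaction energy would be small.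

To fix terms, what follows is electronic energy at ωB97M-V/def2-TZVP on geometries from B3LYP-D3(BJ)/def2-SVP in the gas phase wherever nothing else is named, with each barrier counted from the reactant at its lowest located minimum. Reaching the saddle point takes a 31.8 kcal/mol barrier in electronic energy above the reactant at its lowest located minimum at ωB97M-V/def2-TZVP//B3LYP-D3(BJ)/def2-SVP in the gas phase. The blind forecast of 34.0 kcal/mol for the barrier in electronic energy above the reactant at its lowest located minimum at ωB97M-V/def2-TZVP//B3LYP-D3(BJ)/def2-SVP in the gas phase lies 2.2 kcal/mol over the calculated value.

A chemist planning a reaction may meet this one saddle point under several figures, so it pays to walk through them. Next comes a 30.2 kcal/mol barrier in electronic energy with zero-point energy above the reactant at its lowest located minimum at ωB97M-V/def2-TZVP//B3LYP-D3(BJ)/def2-SVP in the gas phase. The following rung is a 30.3 kcal/mol barrier in enthalpy above the reactant at its lowest located minimum at ωB97M-V/def2-TZVP//B3LYP-D3(BJ)/def2-SVP in the gas phase. The first free-energy figure is a 30.1 kcal/mol barrier in free energy (harmonic, 1 atm) above the reactant at its lowest located minimum at ωB97M-V/def2-TZVP//B3LYP-D3(BJ)/def2-SVP in the gas phase. The treatment of the low modes enters with a 30.0 kcal/mol barrier in free energy (low modes after Grimme, 1 atm) above the reactant at its lowest located minimum at ωB97M-V/def2-TZVP//B3LYP-D3(BJ)/def2-SVP in the gas phase.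

The standard state of a free energy is the agreed pressure or concentration at which each dissolved species is counted. The molar convention brings a 30.1 kcal/mol barrier in free energy (harmonic, 1 M) above the reactant at its lowest located minimum at ωB97M-V/def2-TZVP//B3LYP-D3(BJ)/def2-SVP in the gas phase. Its partner with the other low-mode treatment is a 30.0 kcal/mol barrier in free energy (low modes after Grimme, 1 M) above the reactant at its lowest located minimum at ωB97M-V/def2-TZVP//B3LYP-D3(BJ)/def2-SVP in the gas phase.

The count can also start somewhere else, because the path has a minimum of its own at its reactant end. From that zero the climb comes to a 31.7 kcal/mol barrier in electronic energy above the minimum at the reactant end of the path at ωB97M-V/def2-TZVP//B3LYP-D3(BJ)/def2-SVP in the gas phase.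

That leaves the question of where the step leads. The path ends with a 10.4 kcal/mol reaction energy in electronic energy between the minima at the two ends of the path at ωB97M-V/def2-TZVP//B3LYP-D3(BJ)/def2-SVP in the gas phase. The calculation also has a -3.0 kcal/mol reaction energy in electronic energy between the minima at the two ends of the path at B3LYP-D3(BJ)/def2-SVP in the gas phase. The products give a 15.3 kcal/mol reaction energy in electronic energy between the separate, relaxed molecules of the two sides at ωB97M-V/def2-TZVP//B3LYP-D3(BJ)/def2-SVP in the gas phase. The blind forecast of 17.0 kcal/mol for the reaction energy in electronic energy between the separate, relaxed molecules of the two sides at ωB97M-V/def2-TZVP//B3LYP-D3(BJ)/def2-SVP in the gas phase lies 1.7 kcal/mol over the calculated value and counts as a hit.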